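Six reacting atoms make up the ring at the saddle point of `CO[C:2]([CH:3]=[CH2:8])=[CH2:1].Clc1ccccc1[CH:6]=[O:4]>>CO[C:2]1=[CH:3][CH2:8][C@H:6](c2ccccc2Cl)[O:4][CH2:1]1`: C1, C2, C3, C8, C6 and O4. The step drawn here, read from left to right, is a hetero-Diels-Alder reaction of a diene with a heterodienophile.

Take the scheme as any synthetic chemist takes it, atom by atom. The diene `[CH2:8]=[CH:3][C:2](=[CH2:1])OC` carries its methoxy group on C2, and the aldehyde `[O:4]=[CH:6]c1ccccc1Cl` carries the chlorinated benzene ring on C6. Two bonds form. C8-C6 forms between one end of the diene and the aldehyde carbon, and C1-O4 forms between the other end of the diene and the aldehyde oxygen. C6-O4 drops to a single bond, C8-C3 and C2-C1 each drop to a single bond, and C3-C2 rises to a double bond. The product `CO[C:2]1=[CH:3][CH2:8][C@H:6](c2ccccc2Cl)[O:4][CH2:1]1` has a six-membered ring with one oxygen in it, and the methoxy group stays on C2.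

What a planner of this step wants to know is plain. How high is the barrier? How much energy comes out between the two sides? And how far apart do those figures sit from one level to another? The saddle point and the minima on both sides were optimised at B3LYP-D3(BJ)/def2-SVP, and every other level here is a single point on those structures.

Unless the sentence names something else, read every energy as electronic energy at B3LYP-D3(BJ)/def2-SVP in the gas phase and every barrier as measured from the separated molecules. On the structures as optimised, the step faces a 22.5 kcal/mol barrier in electronic energy above the separated molecules at B3LYP-D3(BJ)/def2-SVP in the gas phase. A first single point gives a 31.4 kcal/mol barrier in electronic energy above the separated molecules at B3LYP/6-31G(d)//B3LYP-D3(BJ)/def2-SVP in the gas phase. A second single point gives a 26.4 kcal/mol barrier in electronic energy above the separated molecules at B3LYP-D3(BJ)/def2-TZVP//B3LYP-D3(BJ)/def2-SVP in the gas phase. The third brings a 20.2 kcal/mol barrier in electronic energy above the separated molecules at PBE0-D3(BJ)/def2-SVP//B3LYP-D3(BJ)/def2-SVP in the gas phase.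

Now the product side of the step. On the optimised structures, the calculation has a reaction energy that comes to -24.7 kcal/mol in electronic energy between the separate, relaxed molecules of the two sides at B3LYP-D3(BJ)/def2-SVP in the gas phase. The first single point brings a reaction energy that comes to -17.4 kcal/mol in electronic energy between the separate, relaxed molecules of the two sides at B3LYP/6-31G(d)//B3LYP-D3(BJ)/def2-SVP in the gas phase. The second brings a reaction energy that comes to -18.0 kcal/mol in electronic energy between the separate, relaxed molecules of the two sides at B3LYP-D3(BJ)/def2-TZVP//B3LYP-D3(BJ)/def2-SVP in the gas phase. The third brings a reaction energy that comes to -33.6 kcal/mol in electronic energy between the separate, relaxed molecules of the two sides at PBE0-D3(BJ)/def2-SVP//B3LYP-D3(BJ)/def2-SVP in the gas phase.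

Back to the barrier, with each single point set beside the level of the optimised structures, in the same order. From B3LYP-D3(BJ)/def2-SVP to B3LYP/6-31G(d)//B3LYP-D3(BJ)/def2-SVP the barrier, counted from the separated molecules, rises by 8.9 kcal/mol; both barriers are in electronic energy in the gas phase. For the second single point, from B3LYP-D3(BJ)/def2-SVP to B3LYP-D3(BJ)/def2-TZVP//B3LYP-D3(BJ)/def2-SVP the barrier, counted from the separated molecules, rises by 3.9 kcal/mol; both barriers are in electronic energy in the gas phase. And for the third, from B3LYP-D3(BJ)/def2-SVP to PBE0-D3(BJ)/def2-SVP//B3LYP-D3(BJ)/def2-SVP the barrier, counted from the separated molecules, falls by 2.3 kcal/mol; both barriers are in electronic energy in the gas phase. Outside that comparison, ωB97M-V/def2-TZVP, which benchmarks usually find more accurate, gives this step a barrier of 28.4 kcal/mol and a reaction energy of -26.2 kcal/mol on the same geometries.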